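Notes to self, fragmentation of `C[C@H:7]([CH:8]=O)[CH2:9][OH:3]`. The bonds change in a ring of six atoms at the saddle point: H8, C8, C7, C9, O3, H3, and back to H8. Labelled, the whole thing is `C[C@H:7]([CH:8]=O)[CH2:9][OH:3]>>C[CH:7]=[C:8]=O.[O:3]=[CH2:9].[H][H]`.

Reading round the ring from the drawn structures. C8 is the aldehyde carbon and carries H8. C7 is the carbon next to it, with the methyl group. C9 is the methylene carbon, O3 the hydroxyl oxygen, H3 the hydroxyl hydrogen. Three bonds go: C8-H8 breaks, C7-C9 breaks, O3-H3 breaks. One new bond, H3-H8, forms, and that gives `[H][H]`. C7-C8 rises to a double bond, which leaves `CC=C=O`. C9-O3 rises to a double bond, which leaves `C=O`. So one molecule becomes three fragments in the same step.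

The saddle point and the minima on both sides of it were optimised at B3LYP-D3(BJ)/def2-SVP in the gas phase. The other three levels are single points on those geometries. Convention for everything below: unless something else is named, an energy here is an electronic energy at B3LYP-D3(BJ)/def2-SVP in the gas phase, and a barrier is counted from the minimum at the reactant end of the path.

Questions I want answered. How much does the barrier of this step move when the level changes? Which way does each change of level push it? And how high is the barrier at each level?

Shifts come before the absolute values, starting with the level closest in name to the geometry's own. According to the calculation, set against B3LYP-D3(BJ)/def2-SVP, B3LYP/def2-SVP//B3LYP-D3(BJ)/def2-SVP raises the barrier, counted from the minimum at the reactant end of the path, by 1.4 kcal/mol, both in electronic energy in the gas phase. Next level in the list, with the other basis set: set against B3LYP-D3(BJ)/def2-SVP, M06-2X/def2-TZVP//B3LYP-D3(BJ)/def2-SVP raises the barrier, counted from the minimum at the reactant end of the path, by 9.6 kcal/mol, both in electronic energy in the gas phase. For the remaining level, the calculation says that set against B3LYP-D3(BJ)/def2-SVP, ωB97M-V/def2-TZVP//B3LYP-D3(BJ)/def2-SVP raises the barrier, counted from the minimum at the reactant end of the path, by 9.4 kcal/mol, both in electronic energy in the gas phase.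

Now the barriers themselves, same order of levels. The calculation gives that the barrier in electronic energy above the minimum at the reactant end of the path in the gas phase, always with the saddle point and the minima on both sides as optimised at B3LYP-D3(BJ)/def2-SVP, comes to 76.7 kcal/mol at B3LYP-D3(BJ)/def2-SVP, 78.2 kcal/mol at B3LYP/def2-SVP, 86.3 kcal/mol at M06-2X/def2-TZVP and 86.2 kcal/mol at ωB97M-V/def2-TZVP.

Reaction energies, kept apart from the barriers, again in the same order. At the geometry's own level the calculation gives a reaction energy in electronic energy between the minima at the two ends of the path at B3LYP-D3(BJ)/def2-SVP in the gas phase that comes to 47.6 kcal/mol. The next single point gives a reaction energy in electronic energy between the minima at the two ends of the path at B3LYP/def2-SVP//B3LYP-D3(BJ)/def2-SVP in the gas phase that comes to 45.9 kcal/mol. Then comes a reaction energy in electronic energy between the minima at the two ends of the path at M06-2X/def2-TZVP//B3LYP-D3(BJ)/def2-SVP in the gas phase that comes to 49.8 kcal/mol. The remaining single point gives a reaction energy in electronic energy between the minima at the two ends of the path at ωB97M-V/def2-TZVP//B3LYP-D3(BJ)/def2-SVP in the gas phase that comes to 49.8 kcal/mol.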